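What can be read off before any calculation? The reaction as drawn is `[CH:1]#[N+:8][S-:5].CC[CH:2]=[C:6](C)C>>CC[C@H:2]1[S:5][N:8]=[CH:1][C:6]1(C)C`. Here C1 carries a hydrogen, C6 carries two methyl groups, and C2 carries an ethyl group and a hydrogen. S5 is joined to C1 through N8. Two bonds form, C1-C6 and S5-C2, and the alkene partner `CCC=C(C)C` is the same in both reactions. The other reaction starts from `N#CC[C:1]#[N+:8][S-:5]`, where a cyanomethyl group takes the place of the hydrogen on C1. The one change sits directly on an atom that gains a bond. The product of the hydrogen member, `CC[C@H]1SN=CC1(C)C`, is a five-membered ring, and `CC[C@H]1SN=C(CC#N)C1(C)C` is the same ring with the new group in place.

What should such a change do? The forecaster reasoned that the saturated carbon would insulate the cyano group from the reacting atoms. That should leave only a small electronic help. It expected the group on C1 to push against the two methyl groups on C6 as the reactant bends. A hydrogen there should meet no such penalty. The forecaster judged that this penalty would outweigh the electronic help. It expected the hydrogen member to have the lower barrier. It guessed a size for the gap as well.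

For all energies below, energies are given in electronic energy at ωB97M-V/def2-TZVP//B3LYP-D3(BJ)/def2-SVP in the gas phase, unless something else is named, and a barrier is counted from the separated molecules. The blind forecast that the hydrogen member would have the lower barrier does not hold: the barrier in electronic energy above the separated molecules at ωB97M-V/def2-TZVP//B3LYP-D3(BJ)/def2-SVP in the gas phase for the hydrogen member, 10.9 kcal/mol, is higher than that for the cyanomethyl member, 8.9 kcal/mol. As to the size, the blind forecast of 2.0 kcal/mol for the gap by which the hydrogen member would lie below the other, both barriers taken in electronic energy above the separated molecules at ωB97M-V/def2-TZVP//B3LYP-D3(BJ)/def2-SVP in the gas phase, came out 4.0 kcal/mol too large. As a single difference, the barrier in electronic energy above the separated molecules at ωB97M-V/def2-TZVP//B3LYP-D3(BJ)/def2-SVP in the gas phase of the cyanomethyl member lies 2.0 kcal/mol below that of the hydrogen member.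

A barrier alone leaves open what happens at the transition state. Where bonds are compared by their order, the bond orders are of Wiberg's kind, in the IAO basis, at B3LYP-D3(BJ)/def2-SVP. How far has each step come at that point? The transition state is early in both members. The two members are about the same in the mean share of their change in bond order that the two forming bonds have made and the synchronicity, all at the transition state.

Where does each step end, once the ring is closed? At the end of the path, the reaction energy in electronic energy between the separate, relaxed molecules of the two sides at ωB97M-V/def2-TZVP//B3LYP-D3(BJ)/def2-SVP in the gas phase for the hydrogen member, -52.9 kcal/mol, is higher than that for the cyanomethyl member, -58.9 kcal/mol. And what of the two barriers by the other method named above? The barrier in electronic energy above the separated molecules at B3LYP-D3(BJ)/def2-SVP in the gas phase for the cyanomethyl member, 3.8 kcal/mol, is lower than that for the hydrogen member, 6.0 kcal/mol.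

That leaves the two forming bonds. The changed group stands on C1, the atom that gains the bond to C6. What is the length of that contact? C1-C6 at the transition state of the cyanomethyl member, 2.28 Å, is longer than that bond at the transition state of the hydrogen member, 2.20 Å. What of S5-C2, at the other end of the reacting atoms? S5-C2 at the transition state of the hydrogen member, 2.94 Å, is longer than that bond at the transition state of the cyanomethyl member, 2.86 Å.

Does the C1-C6 distance at the transition state go along with the barrier in this pair?

In this pair the lower barrier in electronic energy above the separated molecules at ωB97M-V/def2-TZVP//B3LYP-D3(BJ)/def2-SVP in the gas phase goes with the longer C1-C6 distance at the transition state.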